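`[c:6]1(-[c:1]2[c:7](C(F)([F:8])F)ccc[cH:9]2)[c:10](nn2[c:3]1[cH:2]nnc2-c1c(F)cccc1)[O:4]Cc1ncnn1C`

The part that moves is the aryl ring on C1, which turns on the C6-C1 bond against the fused core. That core is a five-membered ring fused to a six-membered ring, and C6 sits in the five-membered one. A fluorophenyl group hangs from the six-membered ring, and a methylated triazole is tied to the ether oxygen through a methylene link; both just come along for the ride. No bond forms or breaks in this step, and start and end are drawn alike. Here is the structure: `[c:6]1(-[c:1]2[c:7](C(F)([F:8])F)ccc[cH:9]2)[c:10](nn2[c:3]1[cH:2]nnc2-c1c(F)cccc1)[O:4]Cc1ncnn1C`. The step is the passage of two joined aromatic rings through one plane. Next to the axis, C3 belongs to a fused ring, C10 bears an ether oxygen, C9 bears a hydrogen and C7 bears a trifluoromethyl group. Going through the plane brings C10 past C9 and C3 past C7. Both energies and geometries were taken from a neural network potential named OrbMol v2.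

The forecaster studied the drawing and decided that the trifluoromethyl group on C7 had the hard job, pressing against C3 and the ring hydrogen H2 as it went by. H9 passing the ether oxygen O4 looked mild, perhaps even faintly attractive. The forecaster reasoned that the trifluoromethyl contact set the barrier, although F8 could stagger around H2. C6 sat in a five-membered ring, whose wide outer angles splayed the neighbours away from the aryl group and left the contact looser than in a naphthalene-type system. In the transition region the forecaster pictured the C1-C6 bond stretching, both rings bending out of plane, the angles at C6 and C1 opening, the aryl group leaning towards the oxygen side, the ether chain rotating away and the trifluoromethyl group turning to present a gap. All this pointed to a substantial barrier, though short of a fully locked biaryl. The starting form was pictured as strongly twisted but not fully perpendicular, with the oxygen and the trifluoromethyl group tolerating a slight offset.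

Now for the calculation. The potential approximates ωB97M-V in def2-TZVPD. Geometry first. The twist of one ring against the other is about 75° in the starting form, 0° at the top of the barrier and about 75° in the final form. The torsion C10-C6-C1-C7 is 180° at the top of the barrier. C6-C1 is 1.50 Å at the top of the barrier, against 1.48 Å in the starting form and 1.48 Å in the final form. In the starting form the angle C6-C1-C9 is 119°, at the top of the barrier 116°, in the final form 119°. Contacts next. At the top of the barrier, where C10 meets C9, O4···H9 is down to 1.90 Å. On the edge where C3 faces C7, the closest contact at the top of the barrier is H2···F8 at 2.08 Å. Then the energies. The scale is gas-phase electronic energy, from the starting form, where nothing else is named. The computation yields a saddle point 15.2 kcal/mol above the start in electronic energy, and a barrier of 16.7 kcal/mol in free energy at 298 K, low modes after Grimme goes with it. The path began from a single initial conformer. The end minus the start comes to 0.8 kcal/mol in electronic energy, and the two count as level. The free energy of the step at 298 K comes to 0.4 kcal/mol. The passage with C10 facing C7 was not computed. Now the scorecard for the forecast. The guess for the barrier in electronic energy, 18.0 kcal/mol, was 2.8 kcal/mol too high. The guess of 70° for the twist at the start was about 5° too narrow.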